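`O=c1o[cH:8][c:3](-c2ccccc2)[cH:7][cH:1]1.FC(F)(F)[C:5]#[CH:4]`

The bonds C1-C4 and C8-C5 have to be made, and none has to be broken, in the step `O=c1o[cH:8][c:3](-c2ccccc2)[cH:7][cH:1]1.FC(F)(F)[C:5]#[CH:4]>>O=C1O[C@@H:8]2[C:3](c3ccccc3)=[CH:7][C@H:1]1[CH:4]=[C:5]2C(F)(F)F`. The step drawn here, read from left to right, is a Diels-Alder reaction of a 2-pyrone with an alkyne.

The pyrone `O=c1o[cH:8][c:3](-c2ccccc2)[cH:7][cH:1]1` is a six-membered ring of five carbons and one oxygen. The ring oxygen stands between the carbonyl carbon and C8, and the ring runs on from C8 through C3 and C7 to C1, which is bonded to the carbonyl carbon. As drawn, C3-C8 and C1-C7 are double bonds and C7-C3 is the single bond between them, so C8, C3, C7 and C1 make up the diene, with C8 and C1 as its two ends. C8, C7 and C1 each bear one hydrogen, and C3 bears a phenyl group. The alkyne `FC(F)(F)[C:5]#[CH:4]` has three carbons: C4 and C5 share the triple bond, C4 bears one hydrogen, and C5 bears the trifluoromethyl group.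

The drawn step joins the ends of the two molecules in one particular orientation. The hydrogen-bearing C4 bonds to C1, the ring carbon next to the carbonyl carbon, and C5 bonds to C8, the ring carbon next to the ring oxygen. Within the diene, C3-C8 and C1-C7 each drop to a single bond, and C7-C3 rises to a double bond. The triple bond C4-C5 is a double bond in the product.

The product `O=C1O[C@@H:8]2[C:3](c3ccccc3)=[CH:7][C@H:1]1[CH:4]=[C:5]2C(F)(F)F` is bicyclic. Its new six-membered carbon ring holds C1, C4, C5, C8, C3 and C7, and the carbonyl carbon and the ring oxygen span it as a bridge from C1 to C8. C1 and C8 are now stereocentres, each bearing one hydrogen and bonded to three ring atoms.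

B3LYP-D3(BJ)/def2-SVP for energies, geometries and harmonic frequencies alike, ideal gases at 298.15 K and 1 atm each; in this class two molecules meet at the saddle point, and barriers count from the separated molecules. From electronic to Gibbs free energy a barrier adds three changes: zero-point energy, thermal enthalpy, and entropy times minus the temperature. The barrier goes from 12.8 kcal/mol in electronic energy to 25.9 kcal/mol in free energy: by +13.1 kcal/mol. By itself the entropy term is +12.7 kcal/mol: two molecules that moved freely are one unit at the saddle point, and that motion is now vibration. Over 157 counted reactions of the class: a median of +13.5 kcal/mol, +12.4 kcal/mol to +14.8 kcal/mol for four in five; here it lies inside that range. Among these reactions a correction of +13.5 kcal/mol brought the electronic barrier to the one in free energy, within a margin of 1.3 kcal/mol, in at least four cases in five. This reaction's own sum, 26.3 kcal/mol, misses the computed 25.9 kcal/mol by 0.4 kcal/mol: inside the margin.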